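The bonds to look at in this reaction, `N[CH:3]([CH:6]=O)[CH2:9]O>>N/[CH:3]=[CH:9]\O.O=[CH2:6]`, are four: C6-H9 forms, C9-H9 and C3-C6 break, and C3-C9 rises to a double bond. Sorted by what happens to the bonds, this step stands with steps that start from one molecule, from two public data sets, recomputed alike, in which likewise a carbon-hydrogen bond forms, a carbon-carbon bond breaks, a carbon-hydrogen bond breaks and a carbon-carbon single bond becomes a double bond. In the steps of one class the same bonds change and the same ones share an atom; the members have at most 10 non-hydrogen atoms. The starting material, `N[CH:3]([CH:6]=O)[CH2:9]O`, is a three-carbon chain with an aldehyde at one end and a hydroxyl group at the other. C3 is the middle carbon: it carries the amino group and one hydrogen, and it is bonded to C6 and C9. C6 is the aldehyde carbon, with its oxygen and its own hydrogen. C9 carries the hydroxyl group and two hydrogens, and H9 is one of these. One molecule goes in and two come out. H9 moves across from C9 to C6. At the saddle point C3, C6, H9 and C9 form a ring of four atoms. The aldehyde carbon comes away as formaldehyde, `[CH2:6]=O`, with two hydrogens on C6. The other product, `N/[CH:3]=[CH:9]\O`, is new in its carbon-carbon double bond, with the amino group on C3 and the hydroxyl group on C9 drawn cis to each other. Counted from the minimum at the reactant end of the path: electronic energies, gas phase, geometries from B3LYP-D3(BJ)/def2-SVP throughout. +0.2 kcal/mol: by so much this step's barrier moves from M06-2X/def2-TZVP, 72.1 kcal/mol, to ωB97M-V/def2-TZVP, 72.3 kcal/mol. Among the 309 steps of its class computed alike the median move is +0.2 kcal/mol; between -1.6 kcal/mol and +1.3 kcal/mol lie eight of ten: this step lies inside that span. The class's median move, +0.2 kcal/mol, is small: what counts on a next step of this class computed alike is the allowance: the barrier at M06-2X/def2-TZVP with the median added came within 1.8 kcal/mol of the barrier at ωB97M-V/def2-TZVP in eight of ten or more of these steps. For this step the sum of 72.1 kcal/mol and the median is 72.3 kcal/mol; the barrier at ωB97M-V/def2-TZVP is 72.3 kcal/mol, 0.0 kcal/mol away, within the allowance; without the median the distance is 0.2 kcal/mol. This step is itself among the 309 steps counted.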